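Which bonds change when these two molecules react, how far and which way is the barrier of the step corrected, and what margin does that leave for a further reaction of the class?

The ring of atoms in which the bonds change is built from two molecules, and the labels of the reaction mark its members: `CC[C:5]1=[CH:3][CH:1]=[CH:8]C1.N#C[C:9]#[CH:4]>>CC[C@:5]12C[C@H:8]([CH:1]=[CH:3]1)[CH:4]=[C:9]2C#N`.

The step drawn here, read from left to right, is a Diels-Alder reaction with an alkyne as the dienophile.

At the saddle point the reacting atoms form a ring of six atoms: C5, C3, C1, C8, C4 and C9.

One molecule, the diene `CC[C:5]1=[CH:3][CH:1]=[CH:8]C1`, is a cyclopentadiene. Its five-membered ring holds C5, C3, C1, C8 and one methylene carbon, which joins C5 to C8, the two ends of the diene. C5-C3 and C1-C8 are its double bonds, and C3-C1 is the single bond between them. C5 bears an ethyl group and no hydrogen, while C8, C1 and C3 bear one hydrogen each. The other molecule, the alkyne `[CH:4]#[C:9]C#N`, has its triple bond between C9 and C4. C9 bears a cyano group, and C4 bears one hydrogen. Each molecule thus has two unlike ends, and the reaction as drawn joins the substituted end of one to the substituted end of the other.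

Two bonds form: C5-C9 links the carbon with the ethyl group to the carbon with the cyano group, and C8-C4 links two carbons that each bear a hydrogen. No bond breaks. In the diene, C5-C3 drops to a single bond, C1-C8 drops to a single bond, and C3-C1 rises to a double bond. In the alkyne, C9-C4 drops from a triple to a double bond.

The product, `CC[C@:5]12[CH:3]=[CH:1][C@H:8]([CH:4]=[C:9]1C#N)C2`, has a new five-membered ring of C5, C9, C4, C8 and the methylene carbon, which shares C5, C8 and that carbon with the old ring. C5 now bears the ethyl group beside its three ring bonds, and C8 bears its hydrogen beside its three ring bonds; both are drawn as stereocentres.

Both barriers count from the separated molecules, at B3LYP-D3(BJ)/def2-SVP, with geometries and harmonic frequencies of that level, as ideal gases at 298.15 K and 1 atm each; in this class two molecules meet at the saddle point.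

From electronic to Gibbs free energy a barrier adds three changes: zero-point energy, thermal enthalpy, and entropy times minus the temperature.

The barrier goes from 7.4 kcal/mol in electronic energy to 19.6 kcal/mol in free energy: by +12.2 kcal/mol.

The entropy term alone comes to +11.7 kcal/mol: at the saddle point two molecules move as one unit, and free motion has turned into vibration.

Over 78 counted reactions of the class: a median of +12.2 kcal/mol, +11.3 kcal/mol to +12.6 kcal/mol for four in five; here it lies inside that range.

Adding 12.2 kcal/mol to the electronic barrier of each of these reactions gave the one in free energy to within 0.9 kcal/mol in at least four cases in five: the margin to keep.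

Here: 19.6 kcal/mol by the sum, 19.6 kcal/mol by the calculation: 0.0 kcal/mol apart, inside the margin. B3LYP-D3(BJ)/def2-SVP puts this step's electronic barrier too low: on the same geometries ωB97M-V/def2-TZVP gives 16.0 kcal/mol.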